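`CC(C)O/[CH:4]=[CH:9]\[CH2:6][O:5][C:8]#[N:3]>>CC(C)O[C@@H:4]([CH:9]=[CH2:6])[N:3]=[C:8]=[O:5]`

`C1CCC(/[CH:4]=[CH:9]\[CH2:6][O:5][C:8]#[N:3])C1>>C1CCC([C@@H:4]([N:3]=[C:8]=[O:5])[CH:9]=[CH2:6])C1`

Each of the two reactions drawn here, read from left to right, is a [3,3]-sigmatropic rearrangement of an allylic cyanate or thiocyanate to an isocyanate or isothiocyanate.

One group separates the two structures: the isopropoxy member carries an isopropoxy group on C4, joined through its oxygen, and the cyclopentyl member carries a cyclopentyl group on C4, joined through a ring carbon. That ring has five carbons. The rest of the reactant is the same chain in both: C4 is double-bonded to C9, C9 is joined to the methylene carbon C6, C6 to the oxygen O5, and O5 to C8, the carbon of the cyano group, whose nitrogen is N3. In both reactions the new bond N3-C4 forms and O5-C6 breaks. Along the carbon chain, C9-C4 drops to a single bond and C6-C9 rises to a double bond. In the cyano end, C8-O5 rises to a double bond and N3-C8 drops to a double bond. The reacting atoms N3, C8, O5, C6, C9 and C4 form a ring of six atoms at the transition state. The changed group sits directly on C4, an atom that gains a bond. Each product is an isocyanate: C4 bears the changed group, a hydrogen, the nitrogen N3 and a vinyl group built from C9 and C6.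

Both media use one set of geometries, optimised in the gas phase; which barrier is the lower is said only for gaps over 1.0 kcal/mol; electronic energy and the level B3LYP-D3(BJ)/def2-SVP apply to every barrier here; either member's barrier starts from the reactant at its lowest located minimum.

In the gas phase one finds a barrier of 9.3 kcal/mol for the isopropoxy member and of 15.0 kcal/mol for the cyclopentyl member: the isopropoxy member has the lower barrier, by 5.7 kcal/mol.

In a conductor-like polarizable continuum model of toluene, the isopropoxy member has a barrier of 7.5 kcal/mol and the cyclopentyl member one of 13.9 kcal/mol: the isopropoxy member has the lower barrier, by 6.4 kcal/mol.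

Set against the gas phase, the conductor-like model of toluene moves the isopropoxy member's barrier by -1.8 kcal/mol and the cyclopentyl member's by -1.1 kcal/mol; the gap, the cyclopentyl member's barrier less the isopropoxy member's, goes from +5.7 kcal/mol to +6.4 kcal/mol: a move of 0.7 kcal/mol.

Taking the counted pairs of the class together, 212 pairs of 155 reactions, a single barrier moves by a median of 0.6 kcal/mol, the gap of a pair by a median of 0.4 kcal/mol, signs left aside; eight of ten gaps stay within 1.0 kcal/mol; where the gap is called in the gas phase, in 144 pairs, the order holds in the conductor-like model of toluene in 140, turns in none and is too close to call in 4; the class's count takes in this pair too.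

If a further pair of this class is in question, carry the gap over from the gas phase to the conductor-like model of toluene unchanged and allow 1.0 kcal/mol, which covers eight cases of ten; the barriers themselves move somewhat further: 0.6 kcal/mol in the median against 0.4 kcal/mol, less than twice as far; none of these numbers says how accurate the continuum model is.

Worked on this pair: a move of 0.7 kcal/mol, within the allowance of 1.0 kcal/mol; the pair's order holds: the isopropoxy member has the lower barrier in the gas phase and in the conductor-like model of toluene.

How often such an estimate holds was counted on some computed cases of the class; for further cases it may hold less often.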